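The step as drawn is `CS(=O)(=O)[N:8]=[N+:7]=[N-:6].c1cc([C:5]#[CH:1])co1>>CS(=O)(=O)[n:8]1[n:7][n:6][cH:1][c:5]1-c1ccoc1`. A sulfonyl group bearing a methyl group sits on N8, an azide nitrogen that is to bond to carbon. N7 stands between N8 and N6 in the azide chain. On the alkyne `[CH:1]#[C:5]c1ccoc1`, the furan ring is attached to the internal carbon C5, while the terminal carbon C1 carries hydrogen. N8-C5 and N6-C1 are the new bonds, and the ring of the product `CS(=O)(=O)[n:8]1[n:7][n:6][cH:1][c:5]1-c1ccoc1` has five atoms: N8, N7, N6, C1 and C5. The sulfonyl group and the furan ring end up on neighbouring ring atoms.

As drawn, from left to right, this step is a 1,3-dipolar cycloaddition of an azide to an alkyne.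

From these structures one would expect the sulfonyl group to draw electron density from the azide and make it electrophilic. The furan ring should act as a donor conjugated with the triple bond. The forecaster reasoned that both effects would lower the barrier relative to an alkyl azide. The forecaster pictured the cost as bending of the two partners and loss of some pi bonding. For the overall energy change, the forecaster reasoned that the ring closure would release energy because two new sigma bonds and a closed ring replace the triple bond and the azide. It also expected the sulfonyl group on the ring nitrogen to reduce the stabilization slightly and the furan conjugation to stay largely in place.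

From here on, what follows is electronic energy at ωB97M-V/def2-TZVP on geometries from B3LYP-D3(BJ)/def2-SVP in the gas phase, with each barrier counted from the separated molecules, wherever nothing else is named. The calculation finds a barrier of 20.8 kcal/mol in electronic energy above the separated molecules at ωB97M-V/def2-TZVP//B3LYP-D3(BJ)/def2-SVP in the gas phase. The blind forecast of 19.0 kcal/mol for the barrier in electronic energy above the separated molecules at ωB97M-V/def2-TZVP//B3LYP-D3(BJ)/def2-SVP in the gas phase turned out 1.8 kcal/mol too low, which counts as a hit.

Turning to the level of theory, level after level on the same structures (the saddle point and the minima on both sides, from B3LYP-D3(BJ)/def2-SVP), the barrier in electronic energy above the separated molecules in the gas phase reads 13.0 kcal/mol at B3LYP-D3(BJ)/def2-SVP, 23.9 kcal/mol at M06-2X/def2-TZVP, 17.3 kcal/mol at PBE0-D3(BJ)/def2-TZVP, 17.9 kcal/mol at ωB97X-D/def2-SVP and 20.8 kcal/mol at ωB97M-V/def2-TZVP. Taking the geometry's own level as the reference, from B3LYP-D3(BJ)/def2-SVP to M06-2X/def2-TZVP//B3LYP-D3(BJ)/def2-SVP the barrier, counted from the separated molecules, rises by 10.9 kcal/mol; both barriers are in electronic energy in the gas phase. In a second comparison, from B3LYP-D3(BJ)/def2-SVP to PBE0-D3(BJ)/def2-TZVP//B3LYP-D3(BJ)/def2-SVP the barrier, counted from the separated molecules, rises by 4.3 kcal/mol; both barriers are in electronic energy in the gas phase. In a third, from B3LYP-D3(BJ)/def2-SVP to ωB97X-D/def2-SVP//B3LYP-D3(BJ)/def2-SVP the barrier, counted from the separated molecules, rises by 4.9 kcal/mol; both barriers are in electronic energy in the gas phase.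

Solvent comes last, with two continuum models for each of two media. For acetonitrile, at B3LYP-D3(BJ)/def2-SVP, in electronic energy, a conductor-like polarizable continuum model of acetonitrile in place of the gas phase raises the barrier, counted from the separated molecules, by 3.1 kcal/mol, and at B3LYP-D3(BJ)/def2-SVP, in electronic energy, the SMD (solvation model based on density) continuum model of acetonitrile in place of the gas phase raises the barrier, counted from the separated molecules, by 1.9 kcal/mol. For toluene, at B3LYP-D3(BJ)/def2-SVP, in electronic energy, a conductor-like polarizable continuum model of toluene in place of the gas phase raises the barrier, counted from the separated molecules, by 1.8 kcal/mol, and at B3LYP-D3(BJ)/def2-SVP, in electronic energy, the SMD (solvation model based on density) continuum model of toluene in place of the gas phase moves the barrier, counted from the separated molecules, by 0.6 kcal/mol: the two values count as about the same.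

The step leads to the closed ring. The path closes with a reaction energy of -56.9 kcal/mol in electronic energy between the minima at the two ends of the path at ωB97M-V/def2-TZVP//B3LYP-D3(BJ)/def2-SVP in the gas phase. The step shows a reaction energy of -57.0 kcal/mol in electronic energy between the minima at the two ends of the path at B3LYP-D3(BJ)/def2-SVP in the gas phase. The calculation assigns a reaction energy of -64.0 kcal/mol in electronic energy between the separate, relaxed molecules of the two sides at ωB97M-V/def2-TZVP//B3LYP-D3(BJ)/def2-SVP in the gas phase. The blind forecast of -58.0 kcal/mol for the reaction energy in electronic energy between the separate, relaxed molecules of the two sides at ωB97M-V/def2-TZVP//B3LYP-D3(BJ)/def2-SVP in the gas phase turned out 6.0 kcal/mol too high.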